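Let us put on the board what the forecaster could see, and what not. It could see the reactant `C[c:3]1[nH][c:2](=O)[n:6](N)[c:8]1C`, the product `C/C(=N\N)[C@]1(C)NC1=O`, the list of bonds that change, the method and the medium. It saw no energy, no distance and no bond order from the calculation.

We read the drawings ourselves. The reactant is a ring of five atoms. In it the carbonyl carbon C2 sits between a nitrogen that bears hydrogen and N6, which bears the amino group. C8 and C3 each bear a methyl group and are joined to one another. In the product, C2, C3 and the nitrogen that bears hydrogen make a ring of three atoms, and C8 with N6 hangs from C3 as an open arm. So C2-C3 forms and N6-C2 breaks. C2, C3, C8 and N6 are the four atoms that make the reacting ring at the transition state.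

Now the forecaster's line of thought. The forecaster pictured C2 moving from N6 over to C3 across the atom between them. It reasoned that the reactant would give up a delocalized ring and receive only a very tight small ring with a carbonyl carbon in it. It thought that the amino group on the arm would repay too little of that cost. The forecaster concluded that the barrier should stand only a little above an already costly reaction energy. For the same reason it expected a transition state that would look like the product. On the distances, the forecaster reasoned that N6 would keep a partial bond to C2 while C3 began to turn tetrahedral, so it expected the breaking bond to be the shorter of the two.

We turn to the calculation, geometry before energy. The N6-C2 bond starts out as N6-C2 at 1.40 Å at the reactant end of the path. The saddle point shows lengths of 2.08 Å for C2-C3 and 2.30 Å for N6-C2 at the transition state, and the mode that carries the molecule across it has a single imaginary frequency of 376i cm-1. For the bookkeeping of bonding, bond orders are Wiberg bond orders in the IAO basis and charges are IAO charges, at B3LYP-D3(BJ)/def2-SVP. The calculation gives N6-C2 with a bond order of 0.20 at the transition state and C2-C3 with a bond order of 0.30. Counted as progress, N6-C2 stands at 83% of its change in bond order, while C2-C3 stands at 32% of its change in bond order. As for the sequence, along the path N6-C2 changes before C2-C3. On the shape of the profile, the path has a single stage.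

Now we need energies, and a convention for them: what follows is electronic energy at ωB97M-V/def2-TZVP on geometries from B3LYP-D3(BJ)/def2-SVP in the gas phase wherever nothing else is named, with each barrier counted from the minimum at the reactant end of the path. The calculation gives an 86.6 kcal/mol barrier in electronic energy above the minimum at the reactant end of the path at ωB97M-V/def2-TZVP//B3LYP-D3(BJ)/def2-SVP in the gas phase. Across the whole step it gives a reaction energy of 44.7 kcal/mol in electronic energy between the minima at the two ends of the path at ωB97M-V/def2-TZVP//B3LYP-D3(BJ)/def2-SVP in the gas phase.

That leaves the items one by one. On the new bond: the blind forecast of 2.05 Å for C2-C3 at the transition state came out 0.03 Å too short, which counts as a hit. On the bond that opens: the forecast of 1.95 Å for N6-C2 came out 0.35 Å too short. On the place of the saddle point along the path: the blind forecast that the transition state would be late does not hold: the transition state is central. On the height: the blind forecast of 68.0 kcal/mol for the barrier in electronic energy above the minimum at the reactant end of the path at ωB97M-V/def2-TZVP//B3LYP-D3(BJ)/def2-SVP in the gas phase came out 18.6 kcal/mol too low.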